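What happens to the bonds in `C[SiH:8](C)[O:4]/[CH:2]=[CH:9]\[CH:6]=[N:5]\c1ccncc1>>C[SiH:8](C)[N:5](c1ccncc1)/[CH:6]=[CH:9]\[CH:2]=[O:4]`, and what barrier does the step have? N5-Si8 has to be made and O4-Si8 has to be broken. As drawn, from left to right, this step is a 1,5-shift of a silyl group from oxygen to nitrogen. The reactant is an open chain running through O4, C2, C9, C6 and N5, capped at O4 by the dimethylsilyl group and at N5 by a pyridine ring. Si8 carries two methyl groups and one hydrogen, and C2, C9 and C6 each carry one hydrogen. In the chain, C9-C2 and N5-C6 are drawn double, while C6-C9 and C2-O4 are drawn single. Across the step, C2-O4 rises to a double bond and C6-C9 rises to a double bond. C9-C2 drops to a single bond, and N5-C6 drops to a single bond. The product `C[SiH:8](C)[N:5](/[CH:6]=[CH:9]\[CH:2]=[O:4])c1ccncc1` has an aldehyde group at C2, with O4 now bonded to carbon alone, and N5 now bears Si8, C6 and the pyridine ring through three single bonds. Both barriers are electronic energies in the gas phase, counted from the reactant at its lowest located minimum, on geometries from B3LYP-D3(BJ)/def2-SVP. From B3LYP/def2-SVP to B3LYP-D3(BJ)/def2-SVP this step's barrier goes from 9.9 kcal/mol to 8.1 kcal/mol: by -1.8 kcal/mol. Among the 64 steps of its class computed alike the median move is -1.5 kcal/mol; between -4.2 kcal/mol and -0.7 kcal/mol lie eight of ten: this step lies inside that span. Here the allowance outweighs the class's median move, -1.5 kcal/mol; take the barrier at B3LYP/def2-SVP of a next step computed alike and add the median of its class; the barrier at B3LYP-D3(BJ)/def2-SVP should lie within 2.7 kcal/mol of that: eight of ten or more of the counted steps lay inside. Taken as it is, this step's barrier at B3LYP/def2-SVP misses the one at B3LYP-D3(BJ)/def2-SVP by 1.8 kcal/mol; the class's median added gives a sum of 8.4 kcal/mol, 0.3 kcal/mol away: within the allowance. This step is itself among the 64 steps counted.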